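What happens to the bonds in this reaction, and how high is its barrier: `FC(F)(F)[C@@H:2]1[CH:1]=[CH:7][O:4]1>>FC(F)(F)/[CH:2]=[CH:1]\[CH:7]=[O:4]`?

Let us start with what the drawing gives us, ahead of any energy. The left-hand structure, `FC(F)(F)[C@@H:2]1[CH:1]=[CH:7][O:4]1`, is a ring of four atoms: going round it, C2, C1, C7 and O4. C2 carries one hydrogen and the trifluoromethyl group, and it is a stereocentre as drawn. C1 and C7 each carry one hydrogen, and the ring's one double bond joins them. O4 closes the ring, bonded to C7 on one side and to C2 on the other. So the trifluoromethyl group stands directly on a carbon bonded to the ring oxygen, and the oxygen's other neighbour is a carbon of the double bond.

Now look at the right-hand structure, `[O:4]=[CH:7]/[CH:1]=[CH:2]\C(F)(F)F`. Here there is no ring at all. The atoms form an open chain: the trifluoromethyl group on C2, then C1, then C7, then O4 at the end, with C7 now an aldehyde carbon. The chain has two double bonds where the ring had one, and the trifluoromethyl group and the aldehyde carbon are drawn on the same side of the double bond between C2 and C1.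

What has to change to get from one drawing to the other? No atom comes or goes, and every hydrogen stays on its carbon, so this is one molecule reorganising its own bonds. Of the ring bonds, O4-C2 is absent from the right-hand structure: it is the one bond that breaks, and no new connection between atoms forms. C2 is left with its hydrogen, the trifluoromethyl group and C1, and its fourth valence goes into a double bond to C1. O4 is left with one neighbour, C7, and takes a double bond to it. That leaves a single bond between C7 and C1, where the ring had its double bond.

Now to the height of the barrier.

Each number in a solvent rests on single points at the gas-phase geometries, in electronic energy at B3LYP-D3(BJ)/def2-SVP, and is set against the gas phase; the barrier is counted from the minimum at the reactant end of the path; up to 0.5 kcal/mol counts as about the same.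

For this ring opening the calculation finds a barrier of 29.9 kcal/mol in the gas phase.

Acetonitrile lowers the barrier by 1.0 kcal/mol in the conductor-like model and lowers it by 0.9 kcal/mol in SMD.

Toluene lowers the barrier by 0.5 kcal/mol in the conductor-like model and lowers it by 0.4 kcal/mol in SMD: both count as about the same as in the gas phase.

Acetonitrile and toluene leave the barrier about where the other does, 0.5 kcal/mol apart, both in the conductor-like model.

By charge is meant the IAO charge.

The labelled atoms are the ring atoms C1, C2, C7 and O4 as drawn: O4-C2 breaks, O4-C7 rises to a double bond, C1-C2 rises to a double bond, and C7-C1 drops to a single bond.

At the transition state the labelled atoms bear 0.12 e more charge, signs aside, than at the reactant end of the path.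

In every 100 steps computed alike whose labelled atoms bear over 0.10 e more charge, signs aside, at the transition state, acetonitrile in the conductor-like model lowers the barrier in 64, raises it in 15 and leaves it about the same in 21: this step belongs to the 64 with the lower barrier; in SMD acetonitrile lowers this step's barrier.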